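The bonds to make and break, read off `C[C@@:8]12C(C=O)=[C:9](C)[C@@H:10]([N:1]=[N:4]1)[N:7]=[N:6]2>>C[c:8]1c(C=O)[c:9](C)[cH:10][n:1][n:4]1.[N:7]#[N:6]`: C8-N6 and N7-C10 break, and no bond forms between atoms that stand unjoined on the left. As drawn, from left to right, this step is a retro-Diels-Alder loss of dinitrogen from the bicyclic adduct of an azine and an alkyne.

Notes on the left side: `C[C:9]1=C(C=O)[C@:8]2(C)[N:4]=[N:1][C@H:10]1[N:7]=[N:6]2` is one neutral bicyclic molecule with C8 and C10 as its bridgeheads. Three two-atom bridges span them: the N4-N1 azo bridge, the N6-N7 azo bridge, and a carbon-carbon double bond that ends at C9 on the C10 side. The second azo bridge carries both broken bonds, one at each of its nitrogens, and those two nitrogens leave still joined.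

On the right there are two neutral molecules. `C[c:9]1[cH:10][n:1][n:4][c:8](C)c1C=O` is a pyridazine, a six-membered ring holding N1 and N4 side by side, and `[N:7]#[N:6]` is dinitrogen, made of N6 and N7.

At the reacting atoms, C8 carries a methyl group and C10 a hydrogen. The alkene carbon bonded to C8 carries the formyl group, and C9 carries a methyl group.

N6-N7 rises to a triple bond. C8-N4 and C10-N1 gain double-bond character, and so does C10-C9. N1-N4 gives up its drawn double bond and becomes a ring bond of the pyridazine.

In this class one molecule becomes two; for both reaction energies the reactant side's energy is taken off the product side's: a difference between the separate, relaxed molecules of the two sides; geometries, harmonic frequencies and energies are all computed at B3LYP-D3(BJ)/def2-SVP in the gas phase; each species counts as an ideal gas at 1 atm, 298.15 K. For this step the calculation gives a reaction energy of -56.2 kcal/mol in electronic energy and of -69.5 kcal/mol in free energy: its correction is -13.3 kcal/mol. One molecule ends as two, so vibration has turned into free motion: the entropy term alone comes to -12.3 kcal/mol; the rest of the correction, -1.0 kcal/mol, is zero-point energy and thermal enthalpy. Taking every class together, over 8,144 computed steps in which one molecule becomes two, none larger than 24 non-hydrogen atoms, the median correction is -15.1 kcal/mol, four in five from -17.1 kcal/mol to -13.3 kcal/mol; without a class to go by, the estimate is the electronic reaction energy less 15.1 kcal/mol, give or take 2.0 kcal/mol. The margin is too narrow for some kinds of splitting, though, which take off about 18 kcal/mol. Among 44 counted steps of this class the median correction is -13.4 kcal/mol; -14.2 kcal/mol to -13.1 kcal/mol holds four in five; the step told here stands inside that range. With the class known, take 13.4 kcal/mol off a further step's electronic reaction energy to get the one in free energy, with a margin of 0.8 kcal/mol, as far as that range reaches from the median; neither margin says how accurate a reaction energy is at this level: each measures the spread of the correction. On this step, by the count of molecules alone, -56.2 kcal/mol less 15.1 kcal/mol gives -71.3 kcal/mol, 1.8 kcal/mol from the computed -69.5 kcal/mol: inside the count's margin of 2.0 kcal/mol. With the class's median instead, -56.2 kcal/mol less 13.4 kcal/mol makes -69.6 kcal/mol, 0.1 kcal/mol away from the computed -69.5 kcal/mol, inside the class's margin of 0.8 kcal/mol; the nearer estimate is the class's.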